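`CC(C)(C)[c:3]1[n:4][n:8](C)[c:6](=O)[o:2]1`

Ring atoms first, for my own later use: a tert-butyl group sits on C3, a methyl group sits on N8, and C6 carries a carbonyl oxygen outside the ring. The step as drawn: `CC(C)(C)[c:3]1[n:4][n:8](C)[c:6](=O)[o:2]1>>CC(C)(C)[C:3]#[N+:4][N-:8]C.O=[C:6]=[O:2]`. The step drawn here, read from left to right, is a loss of carbon dioxide from a 1,3,4-oxadiazol-2(3H)-one to a nitrile imine.

The reactant is one five-membered ring, running C3, N4, N8, C6, O2 and back to C3, with no formal charges on it. O2 is the ring oxygen, bonded to both C3 and C6, and N8 is the ring nitrogen bonded to C6. The product side has two separate molecules. One is the nitrile imine, an open chain running C3, N4, N8, where N4 bears a formal positive charge and N8 a formal negative charge. The other is carbon dioxide, with C6 at its centre between O2 and the carbonyl oxygen. Two bonds break: C3-O2 and N8-C6. No bond joins two atoms that were apart in the reactant. C3-N4 is drawn double in the ring and triple in the nitrile imine. C6-O2 rises to a double bond.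

Each reaction energy is taken between the separate, relaxed molecules of the two sides; electronic energies in the gas phase are used throughout; both levels are run on one set of geometries, from B3LYP-D3(BJ)/def2-SVP. For this step the calculation gives a reaction energy of 50.8 kcal/mol at B3LYP-D3(BJ)/def2-SVP and of 42.7 kcal/mol at B3LYP-D3(BJ)/def2-TZVP; the shift is -8.1 kcal/mol. Among the 111 steps counted for this class, the median shift is -7.5 kcal/mol and eight of ten fall between -7.9 kcal/mol and -6.9 kcal/mol; this step, one of those counted, lies under that span. As to a further step of the class, the class's rule gives its reaction energy at B3LYP-D3(BJ)/def2-TZVP as the one at B3LYP-D3(BJ)/def2-SVP less 7.5 kcal/mol, with a margin of 0.6 kcal/mol, as far as that span reaches from the median; that margin is on the change of level alone. On this step: 50.8 kcal/mol less 7.5 kcal/mol gives 43.3 kcal/mol; the calculation at B3LYP-D3(BJ)/def2-TZVP has 42.7 kcal/mol, 0.6 kcal/mol away, inside the margin; a step beyond the span's end nearer the median can still lie inside the margin, which is the span's longer side.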